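I read the drawing first: `COC(=O)[C:4]1=[CH:7][C@@H:8]2[C@](C)(C=O)C[C@H:1]1[O:9][C:2]2=O>>COC(=O)[C:4]1=[CH:1]C[C@@](C)(C=O)[CH:8]=[CH:7]1.O=[C:2]=[O:9]`. C4 carries the ester group and sits in a double bond to C7. C8 stands between C7 and a quaternary carbon with a methyl group and an aldehyde group. C2 is a lactone carbonyl carbon, bonded to C8 and to O9. O9 links C2 to C1, and C1 is bonded to C4. A methylene carbon joins C1 to the quaternary carbon, so the six-membered carbon ring is bridged by the lactone.

The step drawn here, read from left to right, is a retro-Diels-Alder loss of carbon dioxide from the bicyclic adduct of a 2-pyrone and an alkene.

Two bonds break: C8-C2 and C1-O9. C4-C1 rises to a double bond, C8-C7 rises to a double bond, and C7-C4 drops to a single bond. O9-C2 rises to a double bond in the leaving carbon dioxide.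

Now what one would expect from these structures. The forecaster expected a single transition state and one concerted stage. The forecaster thought C1-O9 more polar and intrinsically weaker than C8-C2, so it expected C1-O9 to lengthen first. The forecaster judged C8-C2 a plain carbon-carbon bond with no comparable weakening, and it expected that bond to lag until later in the path. The forecaster reasoned that nothing in the product ring would drive the step, and it expected the barrier to reflect this. The same reasoning would put the transition state near the middle of the path.

Now the path. I fix my terms: energies are given in electronic energy at B3LYP-D3(BJ)/def2-SVP in the gas phase, unless something else is named, and a barrier is counted from the minimum at the reactant end of the path. Bond orders are Wiberg bond orders in the IAO basis.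

C1-O9 and C8-C2 are the two bonds I watch: at 27% of the stretch of the path in which the bonds change the electronic energy at B3LYP-D3(BJ)/def2-SVP in the gas phase is 22.2 kcal/mol above the minimum at the reactant end of the path, with C8-C2 at 1.61 Å (bond order 0.83), C1-O9 at 1.91 Å (0.59).

Where does the transition state lie? The transition state lies at 52% of the stretch of the path in which the bonds change. As for its character, the blind forecast that the transition state would be central holds: the two breaking bonds have made 55% of their change in bond order at the transition state, on average: by that measure (under 40% early, over 60% late) it is central; where it lies on the way, in per cent of the stretch, is another measure.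

How high does it stand? I get a 36.6 kcal/mol barrier in electronic energy above the minimum at the reactant end of the path at ωB97M-V/def2-TZVP//B3LYP-D3(BJ)/def2-SVP in the gas phase. Beside it stands a 30.1 kcal/mol barrier in electronic energy above the minimum at the reactant end of the path at B3LYP-D3(BJ)/def2-SVP in the gas phase. The blind forecast of 31.0 kcal/mol for the barrier in electronic energy above the minimum at the reactant end of the path at B3LYP-D3(BJ)/def2-SVP in the gas phase lies 0.9 kcal/mol over the calculated value and counts as a hit.

Do C1-O9 and C8-C2 change in step? C1-O9 reaches half of its change at 39% of the stretch of the path in which the bonds change, and C8-C2 reaches half of its change at 58% of that stretch. The blind forecast that C1-O9 would change before C8-C2 along the path holds: along the path C8-C2 lags behind C1-O9.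

The forecast that the path would run in one stage holds: the path runs in one stage.

On the way down I check C8-C2 and C1-O9 again: at 77% of the stretch of the path in which the bonds change the electronic energy at B3LYP-D3(BJ)/def2-SVP in the gas phase is 21.7 kcal/mol above the minimum at the reactant end of the path, with C8-C2 at 2.13 Å (bond order 0.22), C1-O9 at 2.34 Å (0.07).

The point at 77% of that stretch is not the path's end: its energy stands 29.7 kcal/mol above the minimum at the product end of the path. The whole step has a reaction energy in electronic energy between the minima at the two ends of the path at B3LYP-D3(BJ)/def2-SVP in the gas phase that comes to -8.0 kcal/mol.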